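`C[C@@H:1]1[C:2](=[O:7])[CH2:5][CH:6]=[C:3]1c1ccccc1F>>C/[CH:1]=[C:3](/c1ccccc1F)[CH:6]=[CH2:5].[C-:2]#[O+:7]`

`C[C@H:1]1[C:2](=[O:7])[CH2:5][CH:6]=[C:3]1c1cccc(C#N)c1>>C/[CH:1]=[C:3](/c1cccc(C#N)c1)[CH:6]=[CH2:5].[C-:2]#[O+:7]`

Taken from left to right as drawn, the one reaction is a cheletropic loss of carbon monoxide from a cyclic ketone to a diene and so is the other.

The single change between the two structures is the substituted benzene ring on C3. In the 2-fluorophenyl member, a fluorine stands on the ring carbon next to the one bonded to C3. In the 3-cyanophenyl member, that position carries hydrogen, and a cyano group stands two ring carbons along from the one bonded to C3.

The left-hand side of each reaction is one molecule, a ketone with a five-membered ring made up of C1, C2, C5, C6 and C3. C2 is the carbonyl carbon, double-bonded to O7 and flanked by C1, which bears a methyl group, and the methylene carbon C5. C3 is double-bonded to C6.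

The right-hand side of each reaction is two molecules: an open-chain diene and carbon monoxide, made up of C2 and O7. In both reactions, C1-C2 and C5-C2 break, and the ring is gone. C1-C3 rises to a double bond and C6-C5 rises to a double bond, while C3-C6 drops to a single bond. C2-O7 rises to a triple bond.

On each side, the changed group is bonded directly to C3, an atom whose bonds change, and C3 lies between C1 and C6 in both the ring and the diene. The fluorine and the cyano group themselves stand out on the benzene ring, away from the labelled atoms.

A reaction energy is, for both members, the difference between the separate, relaxed molecules of the two sides, left-hand side subtracted from right-hand side; the four numbers rest on the structures optimised at B3LYP-D3(BJ)/def2-SVP, on which the harmonic frequencies are computed at the same level; which member has the lower, that is the more negative, reaction energy is said only for differences above 1.0 kcal/mol; the level B3LYP-D3(BJ)/def2-SVP and the gas phase are common to the four reaction energies; the conditions behind a free energy are an ideal gas at 1 atm for each molecule, and 298.15 K; where one molecule becomes two, vibration is traded for the free motion of a further molecule, and the entropy so gained puts the reaction energy in free energy below the electronic one.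

In electronic energy, 32.5 kcal/mol is computed as the reaction energy of the 2-fluorophenyl member, 31.1 kcal/mol as that of the 3-cyanophenyl member; the two differ by 1.4 kcal/mol, with the 3-cyanophenyl member the lower.

For the reaction energy in free energy the calculation returns 16.8 kcal/mol for the 2-fluorophenyl member and 15.8 kcal/mol for the 3-cyanophenyl member, 1.0 kcal/mol from each other: no lower member is named.

Subtracting the 2-fluorophenyl member's reaction energy from the 3-cyanophenyl member's gives the energy of a formal exchange: the 3-cyanophenyl member's reaction forwards, the 2-fluorophenyl member's backwards.

On going from electronic energy to free energy the reaction energy of the 2-fluorophenyl member shifts by -15.7 kcal/mol, the one of the 3-cyanophenyl member by -15.3 kcal/mol; the difference reads -1.4 kcal/mol in electronic energy and -1.0 kcal/mol in free energy and so changes by 0.4 kcal/mol.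

Within the class (320 counted pairs from 264 reactions), a reaction energy shifts by 14.8 kcal/mol in the median, a difference by 0.3 kcal/mol (sizes only); eight in ten differences change by 0.7 kcal/mol at most; for the 192 pairs that can be ranked in electronic energy, the ranking in free energy is the same in 163, reversed in none and too close to call in 29; this pair is part of that count.

For a pair of the class that was not counted, the difference in electronic energy serves as the estimate in free energy, to within 0.7 kcal/mol eight times out of ten; of the 192 ranked pairs the ranking survives in 163; single reaction energies are shifted at least twice as much, 14.8 kcal/mol against 0.3 kcal/mol in the median; whether the harmonic treatment is right in itself, these counts do not say.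

Carried over unchanged, this pair's difference would be off by 0.4 kcal/mol, within the 0.7 kcal/mol allowed; the 3-cyanophenyl member lies lower in electronic energy, while in free energy no lower member can be named.

How often such an estimate holds was counted on some computed cases of the class; for further cases it may hold less often.

On the same geometries the more reliable ωB97M-V/def2-TZVP gives electronic reaction energies of +27.3 kcal/mol for the 2-fluorophenyl member and +26.1 kcal/mol for the 3-cyanophenyl member.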